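The bonds at stake can be read from the reaction as drawn, `C[C:5]1=[C:6](c2ccccc2)[C@@H:7]2CC[C@H:9]1[C:2]2=[O:4]>>C[C:5]1=[CH:9]CC[CH:7]=[C:6]1c1ccccc1.[C-:2]#[O+:4]`. C7-C2 and C9-C2 break, and the one-atom bridge of C2 with its O4 leaves as carbon monoxide. No new bond forms between separate atoms. Inside the remaining ring, C7-C6 rises to a double bond, C5-C9 rises to a double bond, and C6-C5 drops to a single bond, while in the departing bridge C2-O4 rises to a triple bond. C5 carries the methyl group and C6 the phenyl group. The ring of C5, C6, C7, C9 and the two methylene carbons has six members on both sides of the arrow.

What kind of step is this? As drawn, from left to right, this step is a cheletropic loss of carbon monoxide from a cyclic ketone to a diene.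

Where does the path stand in the calculation? The saddle point and the minima on both sides were optimised at B3LYP-D3(BJ)/def2-SVP, in the gas phase, and every other level named here is a single point on those geometries. This leaves three open questions. How high is the barrier at the level of the geometries? What does each other level give for this saddle point? How far does each stand from the level of the geometries?

Start with the height. Unless something else is named, an energy here is an electronic energy at B3LYP-D3(BJ)/def2-SVP in the gas phase, and a barrier is counted from the reactant at its lowest located minimum. On the path from `CC1=C(c2ccccc2)[C@@H]2CC[C@H]1C2=O`, the calculation finds a 36.6 kcal/mol barrier in electronic energy above the reactant at its lowest located minimum at B3LYP-D3(BJ)/def2-SVP in the gas phase.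

What do the other levels give? The next level keeps the basis set and brings a 43.4 kcal/mol barrier in electronic energy above the reactant at its lowest located minimum at PBE0-D3(BJ)/def2-SVP//B3LYP-D3(BJ)/def2-SVP in the gas phase. Another single point with that basis set brings a 44.3 kcal/mol barrier in electronic energy above the reactant at its lowest located minimum at ωB97X-D/def2-SVP//B3LYP-D3(BJ)/def2-SVP in the gas phase. A change of basis set comes next, and the single point there yields a 41.8 kcal/mol barrier in electronic energy above the reactant at its lowest located minimum at ωB97X-D/def2-TZVP//B3LYP-D3(BJ)/def2-SVP in the gas phase. The remaining level yields a 37.1 kcal/mol barrier in electronic energy above the reactant at its lowest located minimum at M06-2X/6-311+G(d,p)//B3LYP-D3(BJ)/def2-SVP in the gas phase.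

What lies at the far end of the step, with `CC1=CCCC=C1c1ccccc1` and `[C-]#[O+]` apart from each other? The calculation arrives at a reaction energy in electronic energy between the separate, relaxed molecules of the two sides at B3LYP-D3(BJ)/def2-SVP in the gas phase that comes to 14.2 kcal/mol. The levels in the same order then give a reaction energy in electronic energy between the separate, relaxed molecules of the two sides at PBE0-D3(BJ)/def2-SVP//B3LYP-D3(BJ)/def2-SVP in the gas phase that comes to 25.0 kcal/mol. Next stands a reaction energy in electronic energy between the separate, relaxed molecules of the two sides at ωB97X-D/def2-SVP//B3LYP-D3(BJ)/def2-SVP in the gas phase that comes to 17.9 kcal/mol. The change of basis set brings a reaction energy in electronic energy between the separate, relaxed molecules of the two sides at ωB97X-D/def2-TZVP//B3LYP-D3(BJ)/def2-SVP in the gas phase that comes to 12.7 kcal/mol. The remaining level brings a reaction energy in electronic energy between the separate, relaxed molecules of the two sides at M06-2X/6-311+G(d,p)//B3LYP-D3(BJ)/def2-SVP in the gas phase that comes to 9.3 kcal/mol.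

That leaves the distance of each level from the one that gave the geometries, taken in the same order. To begin, set against B3LYP-D3(BJ)/def2-SVP, PBE0-D3(BJ)/def2-SVP//B3LYP-D3(BJ)/def2-SVP raises the barrier, counted from the reactant at its lowest located minimum, by 6.8 kcal/mol, both in electronic energy in the gas phase. Next, set against B3LYP-D3(BJ)/def2-SVP, ωB97X-D/def2-SVP//B3LYP-D3(BJ)/def2-SVP raises the barrier, counted from the reactant at its lowest located minimum, by 7.7 kcal/mol, both in electronic energy in the gas phase. With the change of basis set, set against B3LYP-D3(BJ)/def2-SVP, ωB97X-D/def2-TZVP//B3LYP-D3(BJ)/def2-SVP raises the barrier, counted from the reactant at its lowest located minimum, by 5.2 kcal/mol, both in electronic energy in the gas phase. Finally, set against B3LYP-D3(BJ)/def2-SVP, M06-2X/6-311+G(d,p)//B3LYP-D3(BJ)/def2-SVP moves the barrier, counted from the reactant at its lowest located minimum, by 0.5 kcal/mol, which counts as about the same, both in electronic energy in the gas phase.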